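Can you walk me through this step, bond by bond?

Gladly. Here it is as drawn: `CC[c:1]1[n:2][n:5](C2CC2)[c:9](=O)[o:8]1>>CC[C:1]#[N+:2][N-:5]C1CC1.O=[C:9]=[O:8]`. Begin with what sits on the reacting atoms. C1 carries an ethyl group, and N5 carries a cyclopropyl group. C9 carries an exocyclic oxygen, and O8 joins C9 to C1. The drawn ring has five members. The step drawn here, read from left to right, is a loss of carbon dioxide from a 1,3,4-oxadiazol-2(3H)-one to a nitrile imine. Two bonds break: C1-O8 and N5-C9. On the right of the arrow, C1 and N2 share a triple bond, N2 bears a positive formal charge and N5 bears a negative one.

Now take the view of somebody who has only these drawings. The forecaster reasoned that the nitrile imine would be a high-energy species, so the step should run strongly uphill and the saddle should lie late. The forecaster pictured the reverse addition, in which the nitrogen end of the nitrile imine should bond to the carbon of carbon dioxide well ahead of the other end bonding to oxygen. It concluded that C1-O8 would therefore change before N5-C9. It expected the two cleavages to overlap through a single saddle, so the path should run in one stage. It reasoned that the barrier would be the cost of breaking two ring bonds, partly offset by the great stability of carbon dioxide and by the strong bonds forming.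

Now for the calculation, with one convention to settle: here the level is B3LYP-D3(BJ)/def2-SVP in the gas phase, energies are told in electronic energy and a barrier is measured from the minimum at the reactant end of the path, save where something else is named. Bond orders are Wiberg bond orders in the IAO basis and charges are IAO charges.

Keep your eye on C1-O8 and N5-C9. In the calculation, at 50% of the stretch of the path in which the bonds change, the electronic energy at B3LYP-D3(BJ)/def2-SVP in the gas phase is 54.5 kcal/mol above the minimum at the reactant end of the path, with C1-O8 at 2.43 Å (bond order 0.14), N5-C9 at 1.65 Å (0.63).

Where does the transition state lie? 53% of the stretch of the path in which the bonds change lies before the transition state. The blind forecast that the transition state would be late holds: judged by how far the bond changes have come at the transition state, 70% on average (under 40% early, over 60% late), the transition state is late; the per cent of the stretch says where it lies on the way, which is another measure.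

Do C1-O8 and N5-C9 change together, or one after the other? The blind forecast that C1-O8 would change before N5-C9 along the path holds: along the path C1-O8 changes before N5-C9. C1-O8 has made half of its change by 26% of the stretch of the path in which the bonds change, and N5-C9 has made half of its change by 53% of that stretch. The blind forecast that the path would run in one stage holds: the path has a single stage.

How high is the climb? The calculation puts it at a barrier of 60.5 kcal/mol at ωB97M-V/def2-TZVP//B3LYP-D3(BJ)/def2-SVP in the gas phase, in electronic energy, above the minimum at the reactant end of the path, and beside that stands a barrier of 54.6 kcal/mol at B3LYP-D3(BJ)/def2-SVP in the gas phase, in electronic energy, above the minimum at the reactant end of the path. The blind forecast of 39.0 kcal/mol for the barrier in electronic energy above the minimum at the reactant end of the path at B3LYP-D3(BJ)/def2-SVP in the gas phase came out 15.6 kcal/mol too low.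

Look again at C1-O8 and N5-C9. At 97% of the stretch of the path in which the bonds change, the electronic energy at B3LYP-D3(BJ)/def2-SVP in the gas phase is 48.7 kcal/mol above the minimum at the reactant end of the path, with C1-O8 at 3.00 Å (bond order 0.01), N5-C9 at 2.22 Å (0.14). At 97% of that stretch the path is not yet at its end: the energy there lies 7.2 kcal/mol above the minimum at the product end of the path. The step comes out with a reaction energy of 41.5 kcal/mol at B3LYP-D3(BJ)/def2-SVP in the gas phase, in electronic energy, between the minima at the two ends of the path.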